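`C[C:1](C(N)[C:8](O)=[O:5])([OH:3])[CH2:6]O`

The bonds to make are C6-C8 and O5-H3, and the bonds to break are C1-C6 and O3-H3, as labelled in `C[C:1](C(N)[C:8](O)=[O:5])([OH:3])[CH2:6]O>>C[C:1](C(N)[C:8](O)([OH:5])[CH2:6]O)=[O:3]`. A carbon-carbon bond forms, a hydrogen-oxygen bond forms, a carbon-carbon bond breaks, a hydrogen-oxygen bond breaks, a carbon-oxygen single bond becomes a double bond and a carbon-oxygen double bond becomes a single bond: this pattern the step shares with the other members of its class, steps that start from one molecule, all from two public data sets, all recomputed alike. Of a structure only the changing bonds, and which of them have an atom in common, decide on membership; 10 non-hydrogen atoms is the largest member's size.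

Notes on the drawing, for later. The reactant is an amino acid built on a four-carbon chain with a methyl branch. C8 is the acid carbon: it carries a hydroxyl group and the doubly bonded O5, and its one carbon neighbour is the carbon bearing the amino group. That amine carbon links C8 to C1. C1 has four non-hydrogen neighbours: the methyl group, the amine carbon, C6 and the hydroxyl oxygen O3, which holds H3. C6 is a methylene carbon with a hydroxyl group of its own, and it ends the chain.

C1 and C8 share no bond, and the amine carbon stands between them. C6 and H3 both start on the C1 side and end on the C8 side. C1-O3 rises to a double bond. C8-O5 drops to a single bond. At the saddle point the reacting atoms form a ring of six atoms, and the amine carbon lies outside it.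

New in the product: a ketone at C1 with O3 as its carbonyl oxygen, and a geminal diol at C8, where the acid hydroxyl group now has O5 and H3 as a second hydroxyl group beside it and C6 as a new carbon neighbour. The skeleton is now an unbranched five-carbon chain.

On geometries from B3LYP-D3(BJ)/def2-SVP throughout: electronic energies in the gas phase, with barriers from the minimum at the reactant end of the path. +5.3 kcal/mol: by so much this step's barrier moves from B3LYP-D3(BJ)/def2-SVP, 68.6 kcal/mol, to ωB97M-V/def2-TZVP, 73.9 kcal/mol. The class's own record, 178 steps computed alike: a median move of +4.3 kcal/mol, eight of ten from +1.9 kcal/mol to +7.0 kcal/mol: this step lies inside that span. With the median of the class added, the barrier at B3LYP-D3(BJ)/def2-SVP met the one at ωB97M-V/def2-TZVP within 2.7 kcal/mol in eight of ten or more of the counted steps; the same sum and allowance serve for a next step computed alike. With nothing added this step's barriers at B3LYP-D3(BJ)/def2-SVP and at ωB97M-V/def2-TZVP lie 5.3 kcal/mol apart; with the median added the sum reads 72.9 kcal/mol and misses by 1.0 kcal/mol: within the allowance. This step belongs to the 178 steps counted.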